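In the reaction `C[C@H:9](c1ccco1)[C:8](=O)[CH:6]=[N+:7]=[N-:2]>>C[C@H:9](c1ccco1)[CH:6]=[C:8]=O.[N:7]#[N:2]`, the carbonyl carbon C8 stands between two groups. On one side lies C9, a stereocentre that bears a hydrogen, a methyl group and a furan ring, joined through the ring carbon next to the ring oxygen. On the other side lies C6, which bears one hydrogen and the diazo unit, with N7 carrying the formal positive charge and the terminal N2 the formal negative charge. The step drawn here, read from left to right, is a Wolff rearrangement.

The reactant `C[C@@H:9]([C:8](=O)[CH:6]=[N+:7]=[N-:2])c1ccco1` is a diazoketone: the ketone carbon C8 is bonded to the diazo carbon C6, and C9 is the carbon on the far side of that ketone. The five-membered furan ring appears nowhere in the list of changing bonds, and neither does the methyl group; both remain attached to C9 as drawn. Two bonds break in this step: C6-N7, which releases the diazo nitrogens from carbon, and C9-C8, which detaches the substituted carbon from the carbonyl carbon. The nitrogen atoms leave as dinitrogen, `[N:7]#[N:2]`, in which N7-N2 is a triple bond. The organic product `C[C@@H:9]([CH:6]=[C:8]=O)c1ccco1` is a ketene. Its new features are the bond C9-C6 and the double bond C8-C6: C6 now bears C9, its hydrogen and C8, while C8 bears only C6 and the oxygen. At C9, C6 stands in the place that C8 held in the reactant, and the drawn configuration is unchanged.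

Electronic energies in the gas phase, barriers from the reactant at its lowest located minimum; both levels on geometries from B3LYP-D3(BJ)/def2-SVP. This step's barrier reads 43.1 kcal/mol at B3LYP/def2-SVP and 43.0 kcal/mol at B3LYP-D3(BJ)/def2-SVP, a move by -0.1 kcal/mol. Over 101 steps of the class, computed alike, that change has a median of 0.0 kcal/mol; its middle eight tenths run from -0.7 kcal/mol to +0.8 kcal/mol: this step lies inside that span. The class's median move, 0.0 kcal/mol, is small: what counts on a next step of this class computed alike is the allowance: the barrier at B3LYP/def2-SVP with the median added came within 0.8 kcal/mol of the barrier at B3LYP-D3(BJ)/def2-SVP in eight of ten or more of these steps. This step's own sum, 43.1 kcal/mol, misses its barrier at B3LYP-D3(BJ)/def2-SVP by 0.1 kcal/mol: within the allowance; taken as it is, the barrier at B3LYP/def2-SVP misses that at B3LYP-D3(BJ)/def2-SVP by 0.1 kcal/mol; this step is itself among the 101 steps counted. With the geometries unchanged, a better level, ωB97M-V/def2-TZVP, gives this step a barrier of 35.1 kcal/mol.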